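`Br[C:5]([CH:7]=[CH2:2])=[CH2:9].COC(=O)[C:1](F)=[CH2:3]`

Six atoms make up the ring in which the bonds change: C2, C7, C5 and C9 of one molecule, C1 and C3 of the other. Reading a scheme like this, I start by sorting out what each partner brings. The diene is `C=CC(=C)Br`, labelled `Br[C:5]([CH:7]=[CH2:2])=[CH2:9]`. It is a chain of four carbons with two double bonds, C5-C9 and C2-C7, joined through the single bond C7-C5. Its two ends, C2 and C9, are methylene carbons with no substituent. C7 carries one hydrogen, and C5 carries the bromine, the diene's one substituent.

The alkene is `C=C(F)C(=O)OC`, labelled `COC(=O)[C:1](F)=[CH2:3]`. Its double bond is C3-C1. C3 is a plain methylene end. C1 carries two groups: a fluorine and a methyl ester, attached through its carbonyl carbon.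

Now to what happens at these atoms. C2-C3 forms, joining one methylene end of the diene to the methylene end of the alkene. C9-C1 forms, joining the other end of the diene to the carbon with the fluorine and the ester. C7-C5 rises to a double bond. C2-C7 drops to a single bond, C5-C9 drops to a single bond, and C3-C1 drops to a single bond. The transition state is endo, with the diene s-cis.

The product is `COC(=O)[C@@:1]1(F)[CH2:9][C:5](Br)=[CH:7][CH2:2][CH2:3]1`, a ring of six carbons with one double bond. The bromine stays on C5, now a carbon of that double bond. The fluorine and the ester both stay on C1, drawn with one configuration. The methylene C9 stands between C1 and C5 in the ring. On the other side, the methylenes C3 and C2 link C1 to C7.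

This reaction's class has a card, which rests on 43 reactions of our own computing; each is, as drawn, a Diels-Alder reaction, and has a path that joins its two ends; all of them are computed here along the path that puts the dienophile's carbonyl, cyano or nitro group endo (under the diene, towards its two inner carbons) and places the carbon that bears it 1,3 to the diene's substituted carbon on the new ring, and pair a 2-substituted open-chain diene with a 1,1-disubstituted alkene. The level is ωB97M-V/def2-TZVP//B3LYP-D3(BJ)/def2-SVP in the gas phase, the energies are electronic, and a barrier counts from the separated molecules. The card's barriers have a median of 16.9 kcal/mol; eight of ten lie between 14.4 kcal/mol and 19.2 kcal/mol. As an estimate for a member left out, the median of the others has a mean absolute error of 1.6 kcal/mol; for 63% of the members it lies within two kcal/mol. This reaction's own estimate, made without it, is 16.9 kcal/mol. Calculated, the barrier is 18.8 kcal/mol. This barrier lies inside the span in which eight of ten of the card's barriers lie. The estimate is 1.9 kcal/mol too low; this miss is about as large as the card's mean error, 1.6 kcal/mol. At the saddle point, C2-C3 measures 1.98 Å to 2.11 Å in eight of ten of the card's reactions, 2.04 Å by the card's estimate and 2.11 Å in the calculation; C9-C1 measures 2.44 Å to 2.68 Å in eight of ten of the card's reactions, 2.56 Å by the card's estimate and 2.41 Å in the calculation. By how far its bonds have changed, this is an early transition state.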